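Each reacting atom carries groups that can be read directly from the drawing of the step, `[H]/N=[C:1](/C)[NH2:2].N/[CH:9]=[CH:3]\O>>[H]/N=[C:1](/C)[C@H:9](N)[C@H:3](O)[NH2:2]`. Sorted by what happens to the bonds, this step stands with steps that start from two molecules, from a public data set, recomputed alike, in which likewise a carbon-carbon bond forms, a carbon-nitrogen bond forms, a carbon-nitrogen bond breaks and a carbon-carbon double bond becomes a single bond. The sorting looks at the changing bonds and at which of them share an atom, at nothing beyond in the molecules; the members hold up to 10 non-hydrogen atoms. The amidine `[H]/N=[C:1](/C)[NH2:2]` has C1 as its central carbon, which carries a methyl group, an imine nitrogen with its hydrogen, and the amino nitrogen N2. The other molecule, `N/[CH:9]=[CH:3]\O`, is an alkene with two heteroatom substituents: C9 bears an amino group and one hydrogen, C3 bears a hydroxyl group and one hydrogen, and C3-C9 is the double bond between them. Two new bonds join the molecules. C1-C9 forms between the amidine carbon and the amino-bearing alkene carbon, and N2-C3 forms between the amino nitrogen and the hydroxyl-bearing alkene carbon. In the same step C1-N2 breaks and C3-C9 drops to a single bond. At the saddle point, C1, N2, C3 and C9 form a ring of four atoms. In the product `[H]/N=[C:1](/C)[C@H:9](N)[C@@H:3]([NH2:2])O`, the amino nitrogen N2 sits on C3 beside the hydroxyl group, C9 has taken its place on C1, and C9 and C3 are stereocentres. Counted from the separated molecules: electronic energies, gas phase, geometries from B3LYP-D3(BJ)/def2-SVP throughout. From B3LYP-D3(BJ)/def2-SVP to ωB97M-V/def2-TZVP this step's barrier goes from 43.7 kcal/mol to 48.7 kcal/mol: by +5.0 kcal/mol. Of its class 217 steps are computed alike: for them that move has a median of +3.7 kcal/mol, and eight of ten lie between +2.1 kcal/mol and +5.5 kcal/mol: this step lies inside that span. The barrier at ωB97M-V/def2-TZVP of a next step computed alike is estimated by its barrier at B3LYP-D3(BJ)/def2-SVP with the class's median added, give or take 1.8 kcal/mol: of the steps counted, eight of ten or more bear that out. With nothing added this step's barrier at B3LYP-D3(BJ)/def2-SVP lies 5.0 kcal/mol from the one at ωB97M-V/def2-TZVP; the class's median brings it to 47.4 kcal/mol, which is 1.3 kcal/mol off: within the allowance. This step belongs to the 217 steps counted.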